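Look at what sits on and next to the reacting atoms in this reaction: `O=[C:9]1[CH2:3]/[C:1](=C\Cc2ccccc2)[O:6]1>>O=[C:9]=[O:6].C(Cc1ccccc1)=[C:1]=[CH2:3]`. As drawn, from left to right, this step is a loss of carbon dioxide from a 4-alkylidene beta-lactone to an allene.

What do you see in the reactant? You see a four-membered ring of C1, C3, C9 and O6. C9 is the carbonyl carbon of the lactone: it carries the oxygen outside the ring and is bonded to C3 and to the ring oxygen O6. C3 is a methylene group standing between C9 and C1. C1 is bonded to C3 and O6, and outside the ring it has a double bond to an alkene carbon, which bears one hydrogen and a methylene group with a phenyl ring on it.

Which bonds must change? Two bonds break, C3-C9 and O6-C1, and these two share no atom, so the ring comes apart into two molecules. What is new on the right? C3-C1 rises to a double bond, which gives C1 two double bonds and makes it the middle atom of the allene, with C3 as a methylene end. C9-O6 rises to a double bond, which gives C9 two double bonds to oxygen in carbon dioxide.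

B3LYP-D3(BJ)/def2-SVP for energies, geometries and harmonic frequencies alike, an ideal gas at 298.15 K and 1 atm; in this class one molecule passes through the saddle point, and barriers count from the reactant at its lowest located minimum. From electronic to Gibbs free energy a barrier adds three changes: zero-point energy, thermal enthalpy, and entropy times minus the temperature. In electronic energy the barrier is 47.5 kcal/mol, in free energy 43.4 kcal/mol: this step's correction comes to -4.1 kcal/mol. One molecule keeps its translation and nearly all its rotation: the entropy term alone comes to -1.6 kcal/mol. Counted over 60 of the class's steps, the correction has a median of -3.9 kcal/mol; the middle four fifths reach from -4.5 kcal/mol to -3.1 kcal/mol; the step told here lies inside that range. An estimate for a further step of the class: its electronic barrier with 3.9 kcal/mol taken off, give or take 0.8 kcal/mol; at least four counted steps in five bear that out. For this step the median correction gives 43.6 kcal/mol, the computed barrier 43.4 kcal/mol: a gap of 0.2 kcal/mol, inside the margin.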